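In the reactant `C=[C:8](C)[CH:2](O)[C:6](=O)[O:5]C`, C2 bears a hydroxyl group and a hydrogen and is joined to two carbons. One is C8, the inner carbon of an isopropenyl group, which also carries a methyl group and a terminal methylene. The other is C6, the carbonyl carbon of a methyl ester, whose methoxy oxygen is O5.

What has to happen to reach `O=[C:6]=[CH:2]O` and `C=[C:8](C)[O:5]C`? The methoxy oxygen leaves the carbonyl carbon and ends up on the alkene carbon. C8-O5 forms. C2-C8 breaks and C6-O5 breaks. C2-C6 rises to a double bond, which leaves a hydroxy-substituted ketene beside an enol ether.

How are the reacting atoms arranged at the saddle point? C2, C6, O5 and C8 form a ring of four atoms there. The saddle point and the minima on both sides of it were optimised at B3LYP-D3(BJ)/def2-SVP in the gas phase; every other level named below is a single point on those geometries.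

How high is the barrier of this step, and how does the number differ from one level to another? One convention comes before any energy: what follows is electronic energy at B3LYP-D3(BJ)/def2-SVP in the gas phase wherever nothing else is named, with each barrier counted from the minimum at the reactant end of the path.

For the climb to the four-membered saddle point, the barrier in electronic energy above the minimum at the reactant end of the path in the gas phase, always with the saddle point and the minima on both sides as optimised at B3LYP-D3(BJ)/def2-SVP, comes to 92.4 kcal/mol at B3LYP-D3(BJ)/def2-SVP, 92.5 kcal/mol at B3LYP/def2-SVP and 97.5 kcal/mol at ωB97M-V/def2-TZVP.

What does the step cost between its two ends? At the geometry's own level the calculation gives a reaction energy in electronic energy between the minima at the two ends of the path at B3LYP-D3(BJ)/def2-SVP in the gas phase that comes to 43.7 kcal/mol. With the dispersion term left out, the result is a reaction energy in electronic energy between the minima at the two ends of the path at B3LYP/def2-SVP//B3LYP-D3(BJ)/def2-SVP in the gas phase that comes to 41.6 kcal/mol. The third level yields a reaction energy in electronic energy between the minima at the two ends of the path at ωB97M-V/def2-TZVP//B3LYP-D3(BJ)/def2-SVP in the gas phase that comes to 43.7 kcal/mol.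

How large are the shifts in the barrier against the level of the geometry? For the first of the two single-point levels, set against B3LYP-D3(BJ)/def2-SVP, B3LYP/def2-SVP//B3LYP-D3(BJ)/def2-SVP moves the barrier, counted from the minimum at the reactant end of the path, by 0.1 kcal/mol, which counts as about the same, both in electronic energy in the gas phase. For the second, set against B3LYP-D3(BJ)/def2-SVP, ωB97M-V/def2-TZVP//B3LYP-D3(BJ)/def2-SVP raises the barrier, counted from the minimum at the reactant end of the path, by 5.1 kcal/mol, both in electronic energy in the gas phase.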